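Notes to self: a nitrone plus propyne, one step, read from the drawing. Groups first: in `C=C/[CH:6]=[N+:8](/C)[O-:3]` a vinyl group sits on C6, and C6 also carries one hydrogen. N8 bears a methyl group and the formal positive charge, while O3 bears the formal negative charge and is bonded to N8 alone. The partner, `C[C:4]#[CH:2]`, has a methyl group on C4, and C2 is the terminal carbon with its one hydrogen. The product as drawn is `C=C[C@@H:6]1[N:8](C)[O:3][C:4](C)=[CH:2]1`.

Now walk along the atoms. C6, N8 and O3 are three atoms in a row, with C6-N8 drawn double and N8-O3 drawn single. C2 and C4 are two atoms joined by a triple bond. In the product C6 is bonded to C2 and O3 is bonded to C4, so three atoms plus two close a five-membered ring: O3, N8, C6, C2, C4. Both new bonds run between the partners, and C6-C2 forms in the same step as O3-C4. Around the ring, the methyl-bearing C4 stands next to O3, and C2 with its hydrogen stands next to C6, which keeps the vinyl group. C6 now has four single bonds: to the vinyl group, to its hydrogen, to N8 and to C2. N8 carries three single bonds and no formal charge, and O3 has lost its formal charge too. The vinyl double bond and both methyl groups are drawn the same on either side.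

No structure was relaxed in a solvent: each number there rests on single points at the gas-phase geometries and is set against the gas phase; energies are electronic, at B3LYP-D3(BJ)/def2-SVP, the barrier counted from the complex of the two partners; 0.5 kcal/mol or less counts as about the same. The reacting atoms C6, N8, O3, C4 and C2 form a ring of five atoms at the saddle point. The calculation gives this step a barrier of 19.2 kcal/mol in the gas phase. Acetonitrile raises the barrier by 2.3 kcal/mol in the conductor-like model and raises it by 1.9 kcal/mol in SMD. Toluene raises the barrier by 1.3 kcal/mol in the conductor-like model and raises it by 1.0 kcal/mol in SMD. Acetonitrile leaves the barrier 1.0 kcal/mol above where toluene leaves it, both in the conductor-like model. Charges are IAO charges. The labelled atoms are C6, N8 and O3 of the nitrone and C2 and C4 of propyne: C6-C2 and O3-C4 form, C6-N8 drops to a single bond and C2-C4 drops to a double bond. The labelled atoms bear 0.20 e less charge, whatever its sign, at the transition state than at the reactant end of the path. Take 100 steps computed alike whose labelled atoms bear over 0.10 e less charge, signs aside, at the transition state: acetonitrile in the conductor-like model lowers the barrier in 31 of them, leaves it about the same in 35 and raises it in 34; this step is among the 34 with the higher barrier; in SMD acetonitrile raises this step's barrier.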